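Bonds to make in `CC[CH:1]=[C:3]=O.CC[CH:7]=[C:8]=O>>CC[C@H:1]1[C:3](=O)[C@H:7](CC)[C:8]1=O`: C1-C8 forms and C3-C7 forms. Nothing is broken outright, but C1-C3 drops to a single bond and C7-C8 drops to a single bond. Both starting molecules are the same compound, `CCC=C=O`. C1 and C7 each carry an ethyl group, and C3 and C8 each carry an oxygen. On the right, C1, C3, C7 and C8 make a four-membered ring in which C3 and C8 are separated by C1 on one side and C7 on the other. The step drawn here, read from left to right, is a [2+2] cycloaddition of two ketenes to a cyclobutane-1,3-dione.

The geometries come from B3LYP-D3(BJ)/def2-SVP: the saddle point and the minima on both sides were optimised there, and every other level in these notes is a single point on those geometries. Open questions for later me: how high is the barrier at the geometry's own level, what does each other level do to that number, and what becomes of the reaction energy? Energies are given in electronic energy at B3LYP-D3(BJ)/def2-SVP in the gas phase, unless something else is named, and a barrier is counted from the separated molecules.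

Shifts go in front of the barriers, one level at a time, beginning with the level that keeps the basis set. Set against B3LYP-D3(BJ)/def2-SVP, B3LYP/def2-SVP//B3LYP-D3(BJ)/def2-SVP raises the barrier, counted from the separated molecules, by 6.0 kcal/mol, both in electronic energy in the gas phase. Next, the level that keeps the geometry's own functional and changes the basis set. Set against B3LYP-D3(BJ)/def2-SVP, B3LYP-D3(BJ)/6-31G(d)//B3LYP-D3(BJ)/def2-SVP lowers the barrier, counted from the separated molecules, by 1.2 kcal/mol, both in electronic energy in the gas phase. A new functional on that same basis set comes next. Set against B3LYP-D3(BJ)/def2-SVP, M06-2X/6-31G(d)//B3LYP-D3(BJ)/def2-SVP raises the barrier, counted from the separated molecules, by 2.6 kcal/mol, both in electronic energy in the gas phase. Then the remaining level, with another functional and another basis set. Set against B3LYP-D3(BJ)/def2-SVP, ωB97X-D/6-311+G(d,p)//B3LYP-D3(BJ)/def2-SVP raises the barrier, counted from the separated molecules, by 2.9 kcal/mol, both in electronic energy in the gas phase.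

How high is the barrier itself at each of these levels, in the same order? On the geometries optimised at B3LYP-D3(BJ)/def2-SVP, the saddle point's and those of the minima on both sides, the barrier in electronic energy above the separated molecules in the gas phase comes to 13.9 kcal/mol at B3LYP-D3(BJ)/def2-SVP, 19.9 kcal/mol at B3LYP/def2-SVP, 12.7 kcal/mol at B3LYP-D3(BJ)/6-31G(d), 16.5 kcal/mol at M06-2X/6-31G(d) and 16.8 kcal/mol at ωB97X-D/6-311+G(d,p).

Now the reaction energy, from the two separate ketene molecules to the ring, level by level in that order. Here the calculation finds a -30.5 kcal/mol reaction energy in electronic energy between the separate, relaxed molecules of the two sides at B3LYP-D3(BJ)/def2-SVP in the gas phase. Next comes a -24.4 kcal/mol reaction energy in electronic energy between the separate, relaxed molecules of the two sides at B3LYP/def2-SVP//B3LYP-D3(BJ)/def2-SVP in the gas phase. After that stands a -31.9 kcal/mol reaction energy in electronic energy between the separate, relaxed molecules of the two sides at B3LYP-D3(BJ)/6-31G(d)//B3LYP-D3(BJ)/def2-SVP in the gas phase. The notes then carry a -33.8 kcal/mol reaction energy in electronic energy between the separate, relaxed molecules of the two sides at M06-2X/6-31G(d)//B3LYP-D3(BJ)/def2-SVP in the gas phase. They close with a -31.4 kcal/mol reaction energy in electronic energy between the separate, relaxed molecules of the two sides at ωB97X-D/6-311+G(d,p)//B3LYP-D3(BJ)/def2-SVP in the gas phase.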